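Which bonds are lost, and which molecules stand on each side, in the step `Fc1cccc([C@:6]23O[C@H:7]([CH:8]=[CH:3]2)[C:1](C(F)(F)F)=[C:2]3C(F)(F)F)c1>>Fc1cccc(-[c:6]2o[cH:7][cH:8][cH:3]2)c1.FC(F)(F)[C:1]#[C:2]C(F)(F)F`? As drawn, from left to right, this step is a retro-Diels-Alder loss of an alkyne from a 7-oxanorbornadiene to a furan.

C6 carries the meta-fluorophenyl group and is bonded to the bridging oxygen, to C3 and to C2. C7, the other bridgehead, carries one hydrogen and is bonded to the same oxygen, to C8 and to C1. C1 and C2 each carry a trifluoromethyl group, and C1-C2 is drawn as a double bond. C3 and C8 each carry one hydrogen, and C3-C8 is drawn as a double bond as well. The reactant is one bicyclic molecule with three bridges between C6 and C7: the oxygen, the two-carbon unit C3 and C8, and the two-carbon unit C1 and C2.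

The product side holds two separate molecules. One is a furan, a five-membered ring of one oxygen and four carbons. Its carbon C6 bears the meta-fluorophenyl group, and its carbons C7, C8 and C3 each bear one hydrogen. The other is an alkyne, C1 and C2 joined by a triple bond, with a trifluoromethyl group on each of the two carbons.

Two bonds break: C6-C2 and C7-C1. The product side has no bond between atoms that stand apart in the reactant. With the furan written in localised bonds, C6-C3 rises to a double bond, C8-C7 rises to a double bond, and C3-C8 drops to a single bond. C1-C2 rises to a triple bond.

By reaction energy is meant the difference between the separate, relaxed molecules of the two sides; one set of geometries, optimised at B3LYP-D3(BJ)/def2-SVP, serves both levels; the energies are electronic, in the gas phase. From B3LYP-D3(BJ)/def2-SVP to B3LYP-D3(BJ)/def2-TZVP this step's reaction energy goes from 19.9 kcal/mol to 13.0 kcal/mol; that is a shift of -6.9 kcal/mol. Over 242 counted steps of this class, the same change of level shifts the reaction energy by -4.5 kcal/mol in the median, by -6.1 kcal/mol to -3.8 kcal/mol in eight of ten; among those counted, this step lies under that span. For a further step in this class, the reaction energy at B3LYP-D3(BJ)/def2-TZVP is estimated as the one at B3LYP-D3(BJ)/def2-SVP less 4.5 kcal/mol, give or take 1.6 kcal/mol, that span's farthest reach from its median; that margin is on the change of level alone. This step by the rule: 19.9 kcal/mol less 4.5 kcal/mol comes to 15.4 kcal/mol; the value computed at B3LYP-D3(BJ)/def2-TZVP is 13.0 kcal/mol; 2.4 kcal/mol apart, outside the margin. On the same geometries the more reliable ωB97M-V/def2-TZVP gives this step a reaction energy of +23.6 kcal/mol.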